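Question: for the rearrangement of `[CH2:2]=[CH:7][O:1][CH2:4][C:9]#[C:8]C(=O)OCC` into `C=C=C(CC=O)C(=O)OCC`, how high is the barrier, how long are the two changing bonds at the transition state, and what does that transition state look like?

On seeing the structures, the forecaster thought of a neutral shift through a cyclic arrangement of the reacting atoms. It reasoned that the cost would come from bonding partly given up around the ring, and that no ionic intermediate would be involved. The forecaster argued that the ester group on C8 should polarise the triple bond and, mistakenly, that C8 would then suit attack by the nucleophilic carbon C2; the ester in fact makes the far carbon C9 the electrophilic end. The supposed match of C2 with C8 was expected to bring the barrier down somewhat. The forecaster thought that building an allene should cost something extra, and that the ester group would offset part of that cost. For the geometry, the forecaster pictured both changing bonds as stretched well beyond ordinary single bonds. It reasoned that O1-C4 would still be the shorter of the two distances, since it expected the cleavage to be the more advanced change, but that link is mistaken, as further cleavage lengthens O1-C4. The forecaster judged that making and breaking would each be about midway, so it expected a central transition state.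

Now the structures as drawn. In the labelled reactant `CCOC(=O)[C:8]#[C:9][CH2:4][O:1][CH:7]=[CH2:2]`, O1 links the methylene carbon C4 to the vinyl carbon C7, and C4 is attached to the alkyne carbon C9. C2-C8 forms and O1-C4 breaks. In the drawn product C7-O1 and C4-C9 rise to double bonds, C8-C9 drops to a double bond and C2-C7 drops to a single bond. The reacting atoms form a ring of six atoms at the transition state, and the path has a single stage.

The geometry comes next. The optimised saddle point has a C2-C8 distance of 2.05 Å at the transition state, against a C2-C8 distance of 1.52 Å at the product end of the path. The blind forecast of 2.25 Å for C2-C8 at the transition state was 0.20 Å too long. For the carbon-oxygen bond the calculation finds an O1-C4 distance of 1.63 Å, set beside an O1-C4 distance of 1.41 Å at the reactant end of the path. On this second distance, the blind forecast of 1.95 Å for O1-C4 at the transition state was 0.32 Å too long.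

The energy needs its convention: barriers are counted from the reactant at its lowest located minimum; unless something else is named they are given in electronic energy, in the gas phase, at M06-2X/def2-TZVP//B3LYP-D3(BJ)/def2-SVP. The climb comes out as a barrier of 32.9 kcal/mol in electronic energy above the reactant at its lowest located minimum at M06-2X/def2-TZVP//B3LYP-D3(BJ)/def2-SVP in the gas phase. The blind forecast of 28.0 kcal/mol for the barrier in electronic energy above the reactant at its lowest located minimum at M06-2X/def2-TZVP//B3LYP-D3(BJ)/def2-SVP in the gas phase was 4.9 kcal/mol too low. The computed balance of the two sides is a reaction energy of -23.7 kcal/mol in electronic energy between the separate, relaxed molecules of the two sides at M06-2X/def2-TZVP//B3LYP-D3(BJ)/def2-SVP in the gas phase.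

What remains is how far the bonds have come, and for that charges are IAO charges and bond orders are Wiberg bond orders in the IAO basis, at B3LYP-D3(BJ)/def2-SVP. At the saddle point one finds C2-C8 with a bond order of 0.42 at the transition state and O1-C4 with a bond order of 0.67. In terms of progress, C2-C8 has made 42% of its change in bond order, and O1-C4 has made 29% of its change in bond order. By this measure, the forecaster's guess that the cleavage would be the more advanced change does not hold. Over both bonds, the two forming and breaking bonds have made 36% of their change in bond order on average. As to the look of the saddle point, the blind forecast that the transition state would be central does not hold: this is an early transition state.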